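What can be read off before any calculation? The starting ether is `C/[CH:4]=[CH:2]/[CH2:3][O:7]/[CH:5]=[CH:6]/C1OCCO1`. A methyl group sits on C4, at one end of the double bond C2-C4. A dioxolane ring sits on C6, at one end of the double bond C6-C5. Both double bonds are drawn trans. O7 joins C3, a methylene carbon, to C5. So the two substituents stand on exactly the two carbons that have to meet, and only hydrogen stands on C2, C3 and C5.

Which bonds have to change? C6-C4 forms and O7-C3 breaks. In the same step C5-O7 rises to a double bond, C3-C2 rises to a double bond, C6-C5 drops to a single bond and C2-C4 drops to a single bond.

Is there only one way to do this? The calculation follows two paths, and both make and break these same bonds. They go by the shape of the ring of six reacting atoms at the transition state: chair on one path, boat on the other. The chair path ends at `[CH2:3]=[CH:2][C@@H:4](C)[C@@H:6]([CH:5]=[O:7])C1OCCO1`, the boat path at `[CH2:3]=[CH:2][C@@H:4](C)[C@H:6]([CH:5]=[O:7])C1OCCO1`. These two products differ in the configuration at C6.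

What in the structures might tell the two paths apart? The forecaster reasoned that the chair would keep the two termini staggered and the substituents on C4 and C6 pseudo-equatorial. It thought that the boat would eclipse the two reacting chains. It expected that the methyl group and the acetal ring would be pushed toward one another there. The forecaster expected that the chair path would have the lower barrier, and it guessed a value for the gap between the two barriers.

The level is ωB97M-V/def2-TZVP//B3LYP-D3(BJ)/def2-SVP in the gas phase and the energies are given in electronic energy, unless something else is named; a barrier is counted from the reactant at its lowest located minimum. As to the order of the two barriers, the blind forecast that the chair path would have the lower barrier holds: the barrier in electronic energy above the reactant at its lowest located minimum at ωB97M-V/def2-TZVP//B3LYP-D3(BJ)/def2-SVP in the gas phase on the boat path, 36.6 kcal/mol, is higher than that on the chair path, 33.5 kcal/mol. The blind forecast of 4.0 kcal/mol for the gap by which the chair path would lie below the other, both barriers taken in electronic energy above the reactant at its lowest located minimum at ωB97M-V/def2-TZVP//B3LYP-D3(BJ)/def2-SVP in the gas phase, came out 0.9 kcal/mol too large, which counts as a hit.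

What is left to state for the two paths themselves? The chair path is favoured over the boat path, of the paths computed, and the barrier in electronic energy above the reactant at its lowest located minimum at ωB97M-V/def2-TZVP//B3LYP-D3(BJ)/def2-SVP in the gas phase of the chair path lies 3.1 kcal/mol below that of the boat path.

Do the two products stand apart as the transition states do? The reaction energy in electronic energy between the separate, relaxed molecules of the two sides at ωB97M-V/def2-TZVP//B3LYP-D3(BJ)/def2-SVP in the gas phase on the boat path, -15.5 kcal/mol, and that on the chair path, -15.1 kcal/mol, are about the same.

What then separates the two saddle points? The next question concerns their bonds, and the bond orders are of Wiberg's kind, in the IAO basis, at B3LYP-D3(BJ)/def2-SVP. The transition state is central in both paths. The two paths are about the same in the mean share of their change in bond order that the two forming and breaking bonds have made, the share of its change in bond order that C6-C4 has made and the share of its change in bond order that O7-C3 has made, all at the transition state.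

That leaves the finer question of how evenly the forming and the breaking bond move on each path. The synchronicity at the chair transition state, 0.67, is larger than that at the boat transition state, 0.61. And which of the two bonds has moved on at each saddle point? At the chair transition state, C6-C4 is less advanced than O7-C3, and at the boat transition state, O7-C3 is further along than C6-C4.

One question is left: how do the barriers read at the level used for the geometries? The barrier in electronic energy above the reactant at its lowest located minimum at B3LYP-D3(BJ)/def2-SVP in the gas phase on the boat path, 30.0 kcal/mol, is higher than that on the chair path, 27.7 kcal/mol.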